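`O=[S:8]1(=O)[CH2:1][CH:9]=[CH:7][C@H:3]1c1ccc(Cl)cc1`

Straight from the drawing, a para-chlorophenyl group sits on C3, two oxygens sit on S8, and C1, on the other side of the sulfur, is a plain methylene: `O=[S:8]1(=O)[CH2:1][CH:9]=[CH:7][C@H:3]1c1ccc(Cl)cc1>>O=[S:8]=O.Clc1ccc(/[CH:3]=[CH:7]/[CH:9]=[CH2:1])cc1`. The step drawn here, read from left to right, is a cheletropic loss of sulfur dioxide from a 3-sulfolene to a diene.

The left-hand molecule is a five-membered cyclic sulfone. Its ring runs S8, C1, C9, C7, C3 and back to S8, with the one ring double bond between C9 and C7. C9 and C7 each carry one hydrogen. C3 carries one hydrogen beside its aryl group, and it is a stereocentre as drawn.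

The right-hand side holds two separate molecules. One is sulfur dioxide, made up of S8 and its two oxygens. The other is an open-chain diene, running C3, C7, C9, C1, with the chlorophenyl group at C3 and a terminal methylene at C1. Its C3-C7 double bond is drawn trans, and C3 is a stereocentre no longer.

Two bonds break, C1-S8 and C3-S8, and no bond forms between atoms that were apart. C7-C3 rises to a double bond, C1-C9 rises to a double bond, and C9-C7 drops to a single bond.

A reaction energy is the difference between the separate, relaxed molecules of the two sides; all energies are electronic energies in the gas phase; the geometries come from B3LYP-D3(BJ)/def2-SVP and stay the same at both levels. This step's reaction energy is 3.4 kcal/mol at B3LYP-D3(BJ)/def2-SVP and 13.6 kcal/mol at ωB97M-V/def2-TZVP: the reaction energy shifts by +10.2 kcal/mol. Within the class, over 493 counted steps, the median shift is +8.8 kcal/mol and eight of ten fall between +7.6 kcal/mol and +10.1 kcal/mol; among those counted, this step lies over that span. Given a further step of the class, add 8.8 kcal/mol to the value at B3LYP-D3(BJ)/def2-SVP, and the result estimates its reaction energy at ωB97M-V/def2-TZVP; the margin is 1.3 kcal/mol (how far the span above reaches from its median); the margin tells how well the one level can stand in for the other in this class, not how accurate either is. On this step: 3.4 kcal/mol plus 8.8 kcal/mol gives 12.2 kcal/mol, against 13.6 kcal/mol at ωB97M-V/def2-TZVP, a gap of 1.4 kcal/mol, outside the margin.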